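`F/[CH:2]=[CH:7]/[CH:5]=[CH2:8].O=C(C(F)(F)F)[CH:4]=[CH2:3]`

Two bonds have to be made here: C8-C4 forms and C2-C3 forms. Nothing is broken outright. In the diene `F/[CH:2]=[CH:7]/[CH:5]=[CH2:8]`, C8-C5 drops to a single bond and C7-C2 drops to a single bond, while C5-C7 rises to a double bond. In the partner `O=C(C(F)(F)F)[CH:4]=[CH2:3]`, C4-C3 drops to a single bond. The product `O=C(C(F)(F)F)[C@H:4]1[CH2:8][CH:5]=[CH:7][C@@H:2](F)[CH2:3]1` is a ring of six carbon atoms that carries fluorine on C2 and the trifluoroacetyl group on C4.

What has to be known about the saddle point itself? Its reacting atoms form a ring of six atoms, the diene is s-cis, and the approach is endo. Its geometry, and the geometries of the minima on both sides, were optimised at B3LYP-D3(BJ)/def2-SVP. Every other level named below is a single point on those geometries.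

A sceptic then asks what a barrier means before hearing one. From which zero is it counted, in which kind of energy, in which medium? The convention is this: the level is B3LYP-D3(BJ)/def2-SVP in the gas phase and the energies are given in electronic energy, unless something else is named; a barrier is counted from the separated molecules.

How high is the step at the geometry's own level? The search returns a 5.8 kcal/mol barrier in electronic energy above the separated molecules at B3LYP-D3(BJ)/def2-SVP in the gas phase. What does the same functional give with its dispersion term left out? On the same geometries the calculation yields a 15.7 kcal/mol barrier in electronic energy above the separated molecules at B3LYP/def2-SVP//B3LYP-D3(BJ)/def2-SVP in the gas phase. What comes with another functional in the same basis set? Here the answer is a 4.2 kcal/mol barrier in electronic energy above the separated molecules at PBE0-D3(BJ)/def2-SVP//B3LYP-D3(BJ)/def2-SVP in the gas phase. And with that functional in the triple-zeta basis set? The computed value is a 7.5 kcal/mol barrier in electronic energy above the separated molecules at PBE0-D3(BJ)/def2-TZVP//B3LYP-D3(BJ)/def2-SVP in the gas phase. The remaining level supplies a 13.1 kcal/mol barrier in electronic energy above the separated molecules at ωB97M-V/def2-TZVP//B3LYP-D3(BJ)/def2-SVP in the gas phase.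

How does the energy of the whole reaction stand, taken in the same order of levels? The optimised minima give a reaction energy in electronic energy between the separate, relaxed molecules of the two sides at B3LYP-D3(BJ)/def2-SVP in the gas phase that comes to -45.6 kcal/mol. With the dispersion term left out there is a reaction energy in electronic energy between the separate, relaxed molecules of the two sides at B3LYP/def2-SVP//B3LYP-D3(BJ)/def2-SVP in the gas phase that comes to -38.1 kcal/mol. Next comes a reaction energy in electronic energy between the separate, relaxed molecules of the two sides at PBE0-D3(BJ)/def2-SVP//B3LYP-D3(BJ)/def2-SVP in the gas phase that comes to -55.3 kcal/mol. After it stands a reaction energy in electronic energy between the separate, relaxed molecules of the two sides at PBE0-D3(BJ)/def2-TZVP//B3LYP-D3(BJ)/def2-SVP in the gas phase that comes to -49.4 kcal/mol. The list closes with a reaction energy in electronic energy between the separate, relaxed molecules of the two sides at ωB97M-V/def2-TZVP//B3LYP-D3(BJ)/def2-SVP in the gas phase that comes to -47.4 kcal/mol.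

Which way, and by how much, does each barrier differ from that of the geometry's own level? For the dispersion term, at B3LYP-D3(BJ)/def2-SVP, in electronic energy, the D3(BJ) dispersion term lowers the barrier, counted from the separated molecules, by 9.8 kcal/mol. For the second functional, set against B3LYP-D3(BJ)/def2-SVP, PBE0-D3(BJ)/def2-SVP//B3LYP-D3(BJ)/def2-SVP lowers the barrier, counted from the separated molecules, by 1.6 kcal/mol, both in electronic energy in the gas phase. In the triple-zeta basis set, set against B3LYP-D3(BJ)/def2-SVP, PBE0-D3(BJ)/def2-TZVP//B3LYP-D3(BJ)/def2-SVP raises the barrier, counted from the separated molecules, by 1.7 kcal/mol, both in electronic energy in the gas phase. Finally, set against B3LYP-D3(BJ)/def2-SVP, ωB97M-V/def2-TZVP//B3LYP-D3(BJ)/def2-SVP raises the barrier, counted from the separated molecules, by 7.3 kcal/mol, both in electronic energy in the gas phase.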